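The five-membered ring of `CC(C)(C)O[C:9]1=[C:5](F)[C:6](=[O:8])[C:2](=[O:4])[O:7]1` carries a tert-butoxy group on C9 and a fluorine on C5, and the ring's double bond joins these two carbons. C6, a ketone carbon bearing O8, stands next to C5. Next to C6 stands C2, the carbonyl carbon of the ring ester, which bears O4 and is bonded to the ring oxygen O7; O7 is bonded to C9. The reaction as drawn is `CC(C)(C)O[C:9]1=[C:5](F)[C:6](=[O:8])[C:2](=[O:4])[O:7]1>>CC(C)(C)O[C:9]([C:5](F)=[C:6]=[O:8])=[O:7].[C-:2]#[O+:4]`. As drawn, from left to right, this step is a loss of carbon monoxide from a furan-2,3-dione to an alpha-oxoketene.

Two bonds break, O7-C2 and C2-C6, and both sit on C2. The ring opens at these two places. C2 and O4 leave as `[C-]#[O+]`, and C2-O4 rises to a triple bond. O7 stays on C9 alone, and O7-C9 rises to a double bond. C5-C9 drops to a single bond. C6-C5 rises to a double bond. The open chain `CC(C)(C)O[C:9](=[O:7])[C:5](F)=[C:6]=[O:8]` has C9 as the carbonyl carbon of a tert-butyl ester, and C5 and C6 as the two carbons of the ketene, with the fluorine on C5.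

Nothing was optimised in a solvent model: the gas-phase geometries are kept, and the energy in such a model is computed on them as they are; all barriers rest on electronic energies from B3LYP-D3(BJ)/def2-SVP; barriers are heights above the reactant at its lowest located minimum. For this step the calculation gives a barrier of 26.2 kcal/mol in a conductor-like polarizable continuum model of acetonitrile and of 27.5 kcal/mol in the SMD (solvation model based on density) continuum model of acetonitrile; the shift with the change of model is +1.3 kcal/mol. Looking at all 368 counted steps of this class, the barrier shifts by a median of +1.2 kcal/mol, in eight of ten steps by +0.9 kcal/mol to +1.5 kcal/mol; this step is one of the counted; it lies within that span. For a further step that belongs to this class, its barrier in the conductor-like model of acetonitrile plus 1.2 kcal/mol stands for the one in the SMD model of acetonitrile, plus or minus 0.3 kcal/mol, the span's greatest distance from the median; the margin speaks of the shift alone and leaves open whether either model is right. Carried out on this step, the rule gives 26.2 kcal/mol plus 1.2 kcal/mol, that is 27.4 kcal/mol, and the calculation in the SMD model of acetonitrile has 27.5 kcal/mol, so that 0.1 kcal/mol lies between the two, inside the margin; with nothing added the gap would be 1.3 kcal/mol.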